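Look at this structure with me: `c1(cc(COc2c[c:7]([cH:4]c(c2)C)[N:2]([CH3:3])[C:6](=[O:5])[CH2:1]OC)ccc1)Cl` Put your finger on the chlorine of the outer benzene ring, then walk through the methylene and the ether oxygen into the inner ring, which also carries a methyl group, until you reach C7. C7 is bonded to N2, and N2 also holds the methyl C3 and the carbonyl carbon C6. C6 bears O5 and, through C1, the methoxymethyl arm. What happens at C6-N2? No bond forms or breaks: this is a rotation around the bond from carbon to nitrogen of an N-aryl amide. Where do you get the geometries and energies? The geometries and energies were obtained with a neural network potential, OrbMol v2.

A forecaster worked from the structures, the kind of step and a remark on the starting form, and saw no number. The forecaster reasoned that the axis was an amide bond with partial double-bond character, fed by the nitrogen lone pair, and that the aryl ring on N2 competed for that lone pair, while the methoxymethyl group on C6 withdrew a little as well. The barrier was therefore placed below that of a simple dialkyl amide. At the start the forecaster saw C7 beside O5, where the ring, turned out of the amide plane, pressed its pi cloud against the oxygen lone pairs, and judged this the less favoured form. The small methyl C3 beside O5, with the ring packed edge-on toward the substituent on C6, looked better, so the end was placed below the start, and the barrier from the start below the one from the end. At the transition state the forecaster pictured N2 pyramidalising and losing its link with the carbonyl, which stretched C6-N2 toward a single bond.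

Now turn to what the calculation found. Gas-phase electronic energy is meant, measured from the starting form, unless noted. You get a barrier of 13.3 kcal/mol in electronic energy. One starting conformer lies behind the barrier. Beside it stands 12.8 kcal/mol as the free energy of activation at 298 K and one atmosphere (low modes treated after Grimme), and the end form faces a barrier of 15.0 kcal/mol in electronic energy for the way back. The guess for the barrier in electronic energy, 14.0 kcal/mol, ended up 0.7 kcal/mol too high. Just one of the two paths over the top was followed.

How does the step finish? Counted from the start, the final form is 1.7 kcal/mol lower in electronic energy. In free energy at 298 K, the end minus the start is -3.1 kcal/mol. The guess of -2.3 kcal/mol for the end minus the start in electronic energy came out 0.6 kcal/mol too low.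

Which atom takes which side? The side of O5 is held by C7 at the start and by C3 at the end. At the transition state C7 and C3 straddle the carbonyl plane and lean toward O5. At the start the dihedral angle O5-C6-N2-C3 is about 170°, at the transition state 67°, at the end about 0°; at the start the torsion O5-C6-N2-C7 is about 0°, at the transition state -70°, at the end about -165°.

What about the axis itself? At the start C6-N2 is 1.37 Å, at the transition state 1.44 Å, at the end 1.36 Å. The guess of 1.44 Å for the axis at the transition state met the computed value. C6-O5 is 1.22 Å at the start, 1.20 Å at the transition state and 1.22 Å at the end. The sum of the three bond angles at N2 goes from 359° at the start to about 345° at the saddle point and to 358° at the end.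

Does anything else move? A turn about C1-C6 comes with the motion, and the group joined through N2-C7 turns as well. At the start the twist about N2-C7 (zero when flat) is about 45°, at the saddle point about 40°, at the end about 55°.

And what did your source learn to copy? OrbMol v2 stands in for ωB97M-V/def2-TZVPD.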